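Which bonds have to be made and broken in `Fc1cc[c:5]([N:4]=[N+:7]=[N-:6])[n:2]c1>>Fc1cc[c:5]2[n:4][n:7][n:6][n:2]2c1`, and what barrier does the calculation give for this step? As drawn, from left to right, this step is an azide-tetrazole ring closure.

One bond has to be made, N2-N6, and no bond has to be broken. The two atoms of that new bond start in different parts of the reactant. The reactant is a pyridine ring with two substituents. N2 is the ring nitrogen: it has two ring neighbours, C5 and an unsubstituted carbon, and it carries no formal charge. C5 carries the azide group through N4, and C5-N4 is drawn as a single bond. The azide chain runs from N4 through N7 to the terminal N6. N4 and N7 are joined by a double bond, and so are N7 and N6. N7 carries the formal positive charge and N6 the formal negative charge. The second substituent is a fluorine atom, attached to none of the labelled atoms. Its ring carbon has two ring atoms between it and C5 on either side: two unsubstituted carbons one way, N2 and an unsubstituted carbon the other. N2 and N6 are linked through C5, N4 and N7, so joining them closes a ring of five atoms.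

What is new in the product is that five-membered ring, which shares C5 and N2 with the six-membered ring. N2 now bears three bonds, N6 is no longer terminal, and C5-N4 gains double-bond character. N7-N6 now lies in the new ring, and the formal charges of the azide group are gone from the drawing.

On geometries from B3LYP-D3(BJ)/def2-SVP throughout: electronic energies in the gas phase, with barriers from the reactant at its lowest located minimum. At B3LYP-D3(BJ)/def2-SVP this step's barrier is 21.7 kcal/mol, at B3LYP-D3(BJ)/def2-TZVP 21.5 kcal/mol: a move by -0.2 kcal/mol. That move has a median of -0.1 kcal/mol in its class (355 steps computed alike) and runs from -0.5 kcal/mol to +0.7 kcal/mol in eight of ten: this step lies inside that span. Between B3LYP-D3(BJ)/def2-SVP and B3LYP-D3(BJ)/def2-TZVP the class's median move is small, -0.1 kcal/mol: on a next step of this class computed alike it is the allowance that counts: 0.8 kcal/mol around the barrier at B3LYP-D3(BJ)/def2-SVP with the median added, as in eight of ten or more of these steps. For this step the sum is 21.6 kcal/mol and the barrier at B3LYP-D3(BJ)/def2-TZVP 21.5 kcal/mol: 0.1 kcal/mol apart, within the allowance.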